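The bonds that have to be made and broken are read from the labelled reaction `O=c1o[cH:5][cH:1][cH:7][c:6]1Cl.c1ccc([C:8]#[CH:4])nc1>>O=C1O[C@H:5]2[CH:1]=[CH:7][C@:6]1(Cl)[C:8](c1ccccn1)=[CH:4]2`. The step drawn here, read from left to right, is a Diels-Alder reaction of a 2-pyrone with an alkyne. Two bonds form, C6-C8 and C5-C4, and none breaks outright. The pyrone is a six-membered ring of one oxygen and five carbons, with the carbonyl carbon lying between the ring oxygen and C6. C5 carries a hydrogen and is bonded to the ring oxygen, whereas C6 carries chlorine and is bonded to the carbonyl carbon. C1 and C7 each carry a hydrogen and link C5 to C6. The alkyne is terminal: C4 carries a hydrogen, and C8 carries a pyridine ring, attached through the ring carbon next to the nitrogen. C6-C8 joins the chlorine-bearing carbon to the pyridine-bearing alkyne carbon, and C5-C4 joins the oxygen-bearing ring carbon to the alkyne carbon with the hydrogen. C1-C5 drops to a single bond. C6-C7 drops to a single bond. C7-C1 rises to a double bond. C8-C4 drops to a double bond from the drawn triple bond. The product is `O=C1O[C@H:5]2[CH:1]=[CH:7][C@:6]1(Cl)[C:8](c1ccccn1)=[CH:4]2`, a bicycle with C5 and C6 as bridgeheads, joined by three two-atom bridges: C7-C1, C8-C4, and the ester link of ring oxygen and carbonyl carbon. Each pair of bridges closes a six-membered ring. Both bridgeheads are drawn as stereocentres. Every barrier is taken from the separated molecules; every barrier here is an electronic energy at B3LYP-D3(BJ)/def2-SVP; every structure stays as optimised in the gas phase; a solvent model changes the energy alone. In the gas phase this step's barrier is 12.3 kcal/mol; in a conductor-like polarizable continuum model of toluene it is 13.2 kcal/mol; that makes a shift of +0.9 kcal/mol. With 389 steps of this class counted, the median shift of the barrier is +0.7 kcal/mol; eight of ten lie between +0.3 kcal/mol and +1.2 kcal/mol; this step, itself counted, lies within that span. As for a further step of this class, the barrier in the conductor-like model of toluene is estimated as the one in the gas phase plus 0.7 kcal/mol, the margin being 0.5 kcal/mol (so far does the span reach from its median); the margin is on the shift alone, not on how true the continuum model is; at 0.5 kcal/mol the margin is over half of the median's 0.7 kcal/mol: the rule says which way the barrier shifts rather than how far. For the step at hand, 12.3 kcal/mol plus 0.7 kcal/mol gives 13.0 kcal/mol; the barrier computed in the conductor-like model of toluene is 13.2 kcal/mol; the two lie 0.2 kcal/mol apart, inside the margin; with nothing added the gap would be 0.9 kcal/mol. On the same geometries the more reliable ωB97M-V/def2-TZVP gives this step a gas-phase barrier of 19.5 kcal/mol.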